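The reactant has a five-membered ring, and on one carbon of that ring sits a biphenyl group whose outer benzene ring carries a nitro group para to the bond between the two benzene rings: `O=[N+]([O-])c1ccc(-c2ccc(-[c:1]3[o:8][c:6](=O)[s:4][n:5]3)cc2)cc1>>O=[C:6]=[O:8].O=[N+]([O-])c1ccc(-c2ccc([C:1]#[N+:5][S-:4])cc2)cc1`.

As drawn, from left to right, this step is a loss of carbon dioxide from a 1,3,4-oxathiazol-2-one to a nitrile sulfide.

Going round the heterocycle, the ring atoms are C1, O8, C6, S4 and N5. C1 carries the biphenyl group, and its ring neighbours are O8 and N5. C6 is a carbonyl carbon: it carries an oxygen outside the ring by a double bond, and its ring neighbours are O8 and S4. S4 and N5 are bonded to each other and carry nothing else. Hydrogen sits on none of these ring atoms, and the heterocycle as drawn holds no formal charge. The inner benzene ring is joined to C1 at the position para to the outer benzene ring. The nitro group, with its formally positive nitrogen and formally negative oxygen, is the one substituent on the biphenyl group.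

Two bonds of the heterocycle break: C1-O8 and S4-C6. That cuts the ring into two fragments. O8 and C6 leave with the carbonyl oxygen, while C1, N5 and S4 stay on the biphenyl group. The sulfur-nitrogen bond stands on both sides of the arrow. C6-O8 rises to a double bond, which gives C6 two double bonds to oxygen in carbon dioxide. C1-N5 rises to a triple bond: C1 now bears the biphenyl group and that triple bond, N5 bears a formal positive charge, and S4, the end atom of a three-atom chain, bears a formal negative charge. The nitro group and the two benzene rings are the same on both sides of the arrow.

Counted from the reactant at its lowest located minimum; in this class one molecule passes through the saddle point; all at B3LYP-D3(BJ)/def2-SVP, geometries and harmonic frequencies too, as an ideal gas at 298.15 K and 1 atm. From electronic to Gibbs free energy a barrier adds three changes: zero-point energy, thermal enthalpy, and entropy times minus the temperature. The barrier goes from 34.3 kcal/mol in electronic energy to 30.9 kcal/mol in free energy: by -3.4 kcal/mol. By itself the entropy term is -1.8 kcal/mol: on one molecule's way to the saddle point, translation and nearly all rotation stay as they were. Over 197 counted reactions of the class: a median of -3.4 kcal/mol, -4.0 kcal/mol to -2.9 kcal/mol for four in five; here it lies inside that range. A margin of 0.6 kcal/mol around the electronic barrier less 3.4 kcal/mol took in at least four in five of these reactions: keep it for a further reaction. 34.3 kcal/mol less 3.4 kcal/mol leaves 30.9 kcal/mol; computed: 30.9 kcal/mol; the gap, 0.0 kcal/mol, lies inside the margin. With the geometries unchanged, a better level, ωB97M-V/def2-TZVP, gives this step an electronic barrier of 42.1 kcal/mol.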